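`Fc1cccc([N:2]=[N+:6]=[N-:4])c1.O=[N+]([O-])[C:8]1=[CH:3]CCC1`

In the azide, N2 carries a benzene ring with a fluorine meta to the azide group, N6 is the central nitrogen and N4 is the terminal one. The second molecule is a five-membered ring with one ring double bond. C8, one end of that double bond, bears the nitro group, and C3, the other end, bears a hydrogen. As drawn, the step reads `Fc1cccc([N:2]=[N+:6]=[N-:4])c1.O=[N+]([O-])[C:8]1=[CH:3]CCC1>>O=[N+]([O-])[C@@:8]12CCC[C@@H:3]1[N:2](c1cccc(F)c1)[N:6]=[N:4]2`. The step drawn here, read from left to right, is a 1,3-dipolar cycloaddition of an azide to an alkene. The new bonds are N2-C3 and N4-C8, and C3-C8 drops to a single bond, as does N2-N6.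

The forecaster reasoned that the nitro group should make the alkene electron poor. It reasoned, mistakenly, that this electronic demand should favour the opposite orientation, with N4 on C3; in fact that demand pairs C3 with the azide's nucleophilic end, the substituted nitrogen N2, as drawn. From that mistaken premise, the forecaster concluded that the drawn pairing should be the mismatched one and should need more activation. It also expected the meta fluorine and the new quaternary centre at C8 to push the barrier up. The forecaster expected an exothermic reaction because two pi bonds would give way to two sigma bonds, and it thought the fused bicyclic product would temper that release.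

How high is the climb? The setting, unless another is named: electronic energy, ωB97M-V/def2-TZVP//B3LYP-D3(BJ)/def2-SVP, the gas phase, with a barrier measured from the separated molecules. The calculation gives a barrier of 15.4 kcal/mol in electronic energy above the separated molecules at ωB97M-V/def2-TZVP//B3LYP-D3(BJ)/def2-SVP in the gas phase. The blind forecast of 18.5 kcal/mol for the barrier in electronic energy above the separated molecules at ωB97M-V/def2-TZVP//B3LYP-D3(BJ)/def2-SVP in the gas phase proved 3.1 kcal/mol too high.

The same structures can be taken to other levels. Level after level on the same structures (the saddle point and the minima on both sides, from B3LYP-D3(BJ)/def2-SVP), the barrier in electronic energy above the separated molecules in the gas phase reads 9.7 kcal/mol at B3LYP-D3(BJ)/def2-SVP, 13.9 kcal/mol at B3LYP-D3(BJ)/def2-TZVP, 13.4 kcal/mol at PBE0-D3(BJ)/def2-TZVP, 18.0 kcal/mol at ωB97X-D/def2-TZVP and 15.4 kcal/mol at ωB97M-V/def2-TZVP. The level of the geometry serves as the reference for three shifts. From B3LYP-D3(BJ)/def2-SVP to B3LYP-D3(BJ)/def2-TZVP//B3LYP-D3(BJ)/def2-SVP the barrier, counted from the separated molecules, rises by 4.2 kcal/mol; both barriers are in electronic energy in the gas phase. Next, from B3LYP-D3(BJ)/def2-SVP to PBE0-D3(BJ)/def2-TZVP//B3LYP-D3(BJ)/def2-SVP the barrier, counted from the separated molecules, rises by 3.7 kcal/mol; both barriers are in electronic energy in the gas phase. Then, from B3LYP-D3(BJ)/def2-SVP to ωB97X-D/def2-TZVP//B3LYP-D3(BJ)/def2-SVP the barrier, counted from the separated molecules, rises by 8.3 kcal/mol; both barriers are in electronic energy in the gas phase.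

Continuum media come last. At B3LYP-D3(BJ)/def2-SVP, in electronic energy, a conductor-like polarizable continuum model of acetonitrile in place of the gas phase moves the barrier, counted from the separated molecules, by 0.2 kcal/mol: the two values count as about the same. At B3LYP-D3(BJ)/def2-SVP, in electronic energy, the SMD (solvation model based on density) continuum model of acetonitrile in place of the gas phase moves the barrier, counted from the separated molecules, by 0.6 kcal/mol: the two values count as about the same. At B3LYP-D3(BJ)/def2-SVP, in electronic energy, a conductor-like polarizable continuum model of toluene in place of the gas phase moves the barrier, counted from the separated molecules, by 0.2 kcal/mol: the two values count as about the same. At B3LYP-D3(BJ)/def2-SVP, in electronic energy, the SMD (solvation model based on density) continuum model of toluene in place of the gas phase moves the barrier, counted from the separated molecules, by 0.1 kcal/mol: the two values count as about the same.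

The remaining question is where the step leads. The blind forecast of -24.0 kcal/mol for the reaction energy in electronic energy between the separate, relaxed molecules of the two sides at ωB97M-V/def2-TZVP//B3LYP-D3(BJ)/def2-SVP in the gas phase proved 9.5 kcal/mol too high. The calculation finds a reaction energy that comes to -33.5 kcal/mol in electronic energy between the separate, relaxed molecules of the two sides at ωB97M-V/def2-TZVP//B3LYP-D3(BJ)/def2-SVP in the gas phase. The path has a reaction energy that comes to -27.3 kcal/mol in electronic energy between the minima at the two ends of the path at ωB97M-V/def2-TZVP//B3LYP-D3(BJ)/def2-SVP in the gas phase. The same path also has a reaction energy that comes to -23.0 kcal/mol in electronic energy between the minima at the two ends of the path at B3LYP-D3(BJ)/def2-SVP in the gas phase.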